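`CC[N:4]=[N+:3]=[N-:2].COC(=O)CC[C:5]#[CH:8]>>CC[n:4]1[n:3][n:2][c:5](CCC(=O)OC)[cH:8]1`

`CC[N:4]=[N+:3]=[N-:2].FC(F)(F)OC[C:5]#[CH:8]>>CC[n:4]1[n:3][n:2][c:5](COC(F)(F)F)[cH:8]1`

As drawn, from left to right, either reaction is a 1,3-dipolar cycloaddition of an azide to an alkyne.

The two reactions differ in one group, which hangs on the methylene carbon bonded to C5: in the (methoxycarbonyl)methyl member that carbon carries a second methylene ending in a methyl ester, and in the trifluoromethoxy member it carries an oxygen bonded to a carbon with three fluorines. The azide is ethyl azide in both: a chain of three nitrogens, with N4 bonded to the ethyl group, N3 in the middle with its formal positive charge, and N2 at the end with its formal negative charge. Each alkyne is terminal: C8 carries a hydrogen, and C5 carries the methylene carbon. Two new bonds form in both reactions, N4-C8 and N2-C5, and they close the ring. Neither drawing breaks a bond. C8-C5, triple in each alkyne, and N4-N3 and N3-N2 remain as ring bonds. The changed group stands on no atom that gains a bond but on a neighbour of one: the methylene carbon lies between it and C5. Each product is a triazole, a five-membered ring of three nitrogens and two carbons, with the ethyl group on N4, a hydrogen on C8 and the side chain on C5.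

Each structure is the one optimised at B3LYP-D3(BJ)/def2-SVP, whatever the level of its energy; a gap is called only where it is larger than 1.0 kcal/mol; all barriers here are electronic energies in the gas phase; both members' barriers are counted from the separated molecules.

The barriers at B3LYP-D3(BJ)/def2-SVP are 12.8 kcal/mol for the (methoxycarbonyl)methyl member and 11.1 kcal/mol for the trifluoromethoxy member, a gap of 1.7 kcal/mol with the trifluoromethoxy member as the lower.

At B3LYP-D3(BJ)/def2-TZVP one finds a barrier of 18.1 kcal/mol for the (methoxycarbonyl)methyl member and of 14.8 kcal/mol for the trifluoromethoxy member: the trifluoromethoxy member has the lower one, by 3.3 kcal/mol.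

With the change of level the (methoxycarbonyl)methyl member's barrier moves by +5.3 kcal/mol and the trifluoromethoxy member's by +3.7 kcal/mol: the gap (the trifluoromethoxy member's barrier less the (methoxycarbonyl)methyl member's) goes from -1.7 kcal/mol to -3.3 kcal/mol and so moves by 1.6 kcal/mol.

Across 420 counted pairs of 327 reactions in this class, the median size of a barrier's move is 3.9 kcal/mol, that of a gap's move 0.3 kcal/mol; 0.7 kcal/mol or less holds for eight of ten gaps; among the 226 pairs with a called gap at B3LYP-D3(BJ)/def2-SVP the order is the same at B3LYP-D3(BJ)/def2-TZVP for 183, the other way round for 1 and too close to call for 42; the count holds this pair too.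

If a further pair of this class is in question, the estimate of the gap at B3LYP-D3(BJ)/def2-TZVP is the gap at B3LYP-D3(BJ)/def2-SVP, to within 0.7 kcal/mol in eight cases of ten; against a gap's 0.3 kcal/mol, a barrier's own median move is 3.9 kcal/mol: twice as much or more; how true either level is lies outside these numbers.

Worked on this pair: a move of 1.6 kcal/mol, beyond the 0.7 kcal/mol that eight of ten keep; the trifluoromethoxy member has the lower barrier at B3LYP-D3(BJ)/def2-SVP and at B3LYP-D3(BJ)/def2-TZVP alike: the order holds.

How often such an estimate holds was counted on some computed cases of the class; for further cases it may hold less often.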